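Bonds to track in `CC(C)(C)c1cccc(-[c:7]2[n:2][s:1][c:4](=O)[o:9]2)c1>>CC(C)(C)c1cccc([C:7]#[N+:2][S-:1])c1.O=[C:4]=[O:9]`: C7-O9 breaks, S1-C4 breaks, and nothing new forms as drawn. The ring of the reactant has five atoms, S1, N2, C7, O9 and C4, with a carbonyl oxygen on C4, and C7 carries the benzene ring with its meta tert-butyl group. C4-O9 rises to a double bond in the carbon dioxide that leaves. C7-N2 ends up as the triple bond of the other product, where N2 carries a formal plus charge and S1 a formal minus charge. The step drawn here, read from left to right, is a loss of carbon dioxide from a 1,3,4-oxathiazol-2-one to a nitrile sulfide.

The saddle point and the minima on both sides were optimised at B3LYP-D3(BJ)/def2-SVP, and every other level here is a single point on those structures. What does it cost to reach this saddle point, and how far does that number differ from level to level? What do the two sides cost relative to each other? Energies are given in electronic energy at B3LYP-D3(BJ)/def2-SVP in the gas phase, unless something else is named, and a barrier is counted from the reactant at its lowest located minimum.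

The geometry's own level yields a 33.3 kcal/mol barrier in electronic energy above the reactant at its lowest located minimum at B3LYP-D3(BJ)/def2-SVP in the gas phase. Now the single points, one functional at a time, one basis set at a time. The calculation arrives at a 37.5 kcal/mol barrier in electronic energy above the reactant at its lowest located minimum at M06-2X/6-311+G(d,p)//B3LYP-D3(BJ)/def2-SVP in the gas phase. The second entry for this functional is a 39.8 kcal/mol barrier in electronic energy above the reactant at its lowest located minimum at M06-2X/def2-TZVP//B3LYP-D3(BJ)/def2-SVP in the gas phase. Switching the functional, I get a 39.9 kcal/mol barrier in electronic energy above the reactant at its lowest located minimum at ωB97X-D/def2-SVP//B3LYP-D3(BJ)/def2-SVP in the gas phase. Its partner entry is a 40.2 kcal/mol barrier in electronic energy above the reactant at its lowest located minimum at ωB97X-D/def2-TZVP//B3LYP-D3(BJ)/def2-SVP in the gas phase. The remaining single point comes to a 40.8 kcal/mol barrier in electronic energy above the reactant at its lowest located minimum at ωB97M-V/def2-TZVP//B3LYP-D3(BJ)/def2-SVP in the gas phase.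

Now the two sides of the step, in the same sequence. The geometry's own level yields a 14.5 kcal/mol reaction energy in electronic energy between the separate, relaxed molecules of the two sides at B3LYP-D3(BJ)/def2-SVP in the gas phase. The single points start with a 15.2 kcal/mol reaction energy in electronic energy between the separate, relaxed molecules of the two sides at M06-2X/6-311+G(d,p)//B3LYP-D3(BJ)/def2-SVP in the gas phase. The next entry is a 16.9 kcal/mol reaction energy in electronic energy between the separate, relaxed molecules of the two sides at M06-2X/def2-TZVP//B3LYP-D3(BJ)/def2-SVP in the gas phase. Switching the functional again, I note an 18.6 kcal/mol reaction energy in electronic energy between the separate, relaxed molecules of the two sides at ωB97X-D/def2-SVP//B3LYP-D3(BJ)/def2-SVP in the gas phase. Its partner entry is a 16.7 kcal/mol reaction energy in electronic energy between the separate, relaxed molecules of the two sides at ωB97X-D/def2-TZVP//B3LYP-D3(BJ)/def2-SVP in the gas phase. The remaining single point stands at a 21.6 kcal/mol reaction energy in electronic energy between the separate, relaxed molecules of the two sides at ωB97M-V/def2-TZVP//B3LYP-D3(BJ)/def2-SVP in the gas phase.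

How far does each barrier lie from the geometry's own level? Same sequence once more, for my later self. Set against B3LYP-D3(BJ)/def2-SVP, M06-2X/6-311+G(d,p)//B3LYP-D3(BJ)/def2-SVP raises the barrier, counted from the reactant at its lowest located minimum, by 4.2 kcal/mol, both in electronic energy in the gas phase. In the second case, set against B3LYP-D3(BJ)/def2-SVP, M06-2X/def2-TZVP//B3LYP-D3(BJ)/def2-SVP raises the barrier, counted from the reactant at its lowest located minimum, by 6.5 kcal/mol, both in electronic energy in the gas phase. Moving on to the next functional, set against B3LYP-D3(BJ)/def2-SVP, ωB97X-D/def2-SVP//B3LYP-D3(BJ)/def2-SVP raises the barrier, counted from the reactant at its lowest located minimum, by 6.6 kcal/mol, both in electronic energy in the gas phase. With its partner entry, set against B3LYP-D3(BJ)/def2-SVP, ωB97X-D/def2-TZVP//B3LYP-D3(BJ)/def2-SVP raises the barrier, counted from the reactant at its lowest located minimum, by 7.0 kcal/mol, both in electronic energy in the gas phase. For the remaining single point, set against B3LYP-D3(BJ)/def2-SVP, ωB97M-V/def2-TZVP//B3LYP-D3(BJ)/def2-SVP raises the barrier, counted from the reactant at its lowest located minimum, by 7.5 kcal/mol, both in electronic energy in the gas phase.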